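`C[C:2]([CH:6]=[CH2:7])=[CH2:4].C[N:1]=[O:3]>>C[C:2]1=[CH:6][CH2:7][N:1](C)[O:3][CH2:4]1`

`FC(F)(F)[C:2]([CH:6]=[CH2:7])=[CH2:4].C[N:1]=[O:3]>>C[N:1]1[CH2:7][CH:6]=[C:2](C(F)(F)F)[CH2:4][O:3]1`

The two reactions drawn here belong to one class: read from left to right, each is a hetero-Diels-Alder reaction of a diene with a heterodienophile.

One swap separates the two drawings: the methyl group on C2 in the methyl member is a trifluoromethyl group in the trifluoromethyl member. The methyl member's diene is isoprene, a chain of four carbons running C7, C6, C2, C4, with double bonds at each end of the chain. The trifluoromethyl member's diene has that same chain. The partner in both is nitrosomethane, with a double bond between N1 and O3. Note to self: its methyl group on N1 is a separate group and stays put in both members.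

Two new bonds form in each reaction: C7-N1 forms and C4-O3 forms. C7-C6 drops to a single bond, C2-C4 drops to a single bond, and N1-O3 drops to a single bond, while C6-C2 rises to a double bond. As drawn, no atom parts from a neighbour.

The changed group sits on C2, an inner carbon of the diene. C2 gets no new bonding partner, but it is the direct neighbour of C4, which bonds to O3. Each product is a six-membered ring running N1, C7, C6, C2, C4, O3, with oxygen and nitrogen adjacent and a ring double bond between C6 and C2.

Which barrier is the lower is said only for gaps over 1.0 kcal/mol; both members' barriers are counted from the separated molecules; the geometries come from B3LYP-D3(BJ)/def2-SVP for both levels; electronic energy and the gas phase apply to every barrier here. Each member's transition state is the exo one; the endo paths are not compared here. At B3LYP-D3(BJ)/def2-SVP, the methyl member has a barrier of 12.1 kcal/mol and the trifluoromethyl member one of 10.7 kcal/mol, a gap of 1.4 kcal/mol with the trifluoromethyl member as the lower. The methyl member comes to a barrier of 16.2 kcal/mol at B3LYP-D3(BJ)/def2-TZVP, the trifluoromethyl member to one of 14.5 kcal/mol; between the two lies a gap of 1.7 kcal/mol, the trifluoromethyl member being the lower. The methyl member's barrier moves by +4.1 kcal/mol from B3LYP-D3(BJ)/def2-SVP to B3LYP-D3(BJ)/def2-TZVP, the trifluoromethyl member's by +3.8 kcal/mol; the gap between the two, counted as the trifluoromethyl member's barrier less the methyl member's, changes from -1.4 kcal/mol to -1.7 kcal/mol, by 0.3 kcal/mol. With 509 pairs of 516 reactions of this class counted, the median size of a barrier's move is 3.8 kcal/mol, that of a gap's move 0.3 kcal/mol; 0.9 kcal/mol or less is the move of eight gaps in ten; of the 357 pairs whose gap is called at B3LYP-D3(BJ)/def2-SVP, the order at B3LYP-D3(BJ)/def2-TZVP is the same in 334, the reverse in 1 and too close to call in 22; this pair is one of those counted. When a further pair of the class is taken up, the gap at B3LYP-D3(BJ)/def2-TZVP is estimated as the gap at B3LYP-D3(BJ)/def2-SVP, plus or minus 0.9 kcal/mol in eight cases of ten; a single barrier is another matter: its median move, 3.8 kcal/mol, is at least twice the gap's, 0.3 kcal/mol; the 0.9 kcal/mol comes from the spread of the gaps' moves and says nothing of the error of either level. Worked on this pair: a move of 0.3 kcal/mol, within the allowance of 0.9 kcal/mol; the trifluoromethyl member has the lower barrier at B3LYP-D3(BJ)/def2-SVP and at B3LYP-D3(BJ)/def2-TZVP alike: the order holds.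

How often such an estimate holds was counted on some computed cases of the class; for further cases it may hold less often.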